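The bonds to make and break can be read straight off the drawing, `CC(=O)N(C)[C:2](=[CH2:5])[CH2:3][S@@:1](C)=[O:9]>>CC(=O)N(C)[C:2]([CH2:5][O:9][S:1]C)=[CH2:3]`: C5-O9 forms and C3-S1 breaks. Without the labels, the starting material is `C=C(C[S@@](C)=O)N(C)C(C)=O` and the product is `C=C(COSC)N(C)C(C)=O`. The step drawn here, read from left to right, is a [2,3]-sigmatropic rearrangement of an allylic sulfoxide or selenoxide (the Mislow-Evans type).

Take the starting material piece by piece. Its allyl unit is the three-carbon chain C5, C2, C3. C5 is a methylene end, tied to C2 by a double bond. C3 is a methylene carbon, tied to C2 by a single bond and to S1 on its other side. S1 carries a methyl group and the oxygen O9, drawn with a double bond, and the drawing marks a definite configuration at sulfur. The middle carbon, C2, bears the amide nitrogen directly. That nitrogen carries a methyl group and an acetyl group, and it is the one substituent on the allyl chain apart from sulfur. C3 and C5 each hold two hydrogens.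

Now go round the reacting atoms. C5-O9 forms, which puts the sulfoxide oxygen on the methylene end of the double bond. C3-S1 breaks, which takes sulfur off the carbon it started on. Three further bonds change to keep the count of bonds right at every atom. C5-C2 drops to a single bond. C2-C3 rises to a double bond. S1-O9 drops to a single bond, and the oxygen stays attached to sulfur.

The product therefore has the same atoms in a new order, and one neutral molecule has become another. The allyl unit has swapped its ends: C3 is now the methylene end of the double bond, and C5 is a saturated carbon joined to O9. The chain from C5 runs on through O9 to S1, which keeps its methyl group and now has two single bonds. The amide nitrogen stays on C2, and the acetyl group and the methyl group on nitrogen come through untouched. At the saddle point the reacting atoms S1, O9, C5, C2 and C3 form a ring of five atoms.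

A bond's progress is the share made of its change in Wiberg bond order from end to end of the path; the energies, electronic, in the gas phase, at B3LYP-D3(BJ)/def2-SVP, count from the minimum at the reactant end of the path. The step has a barrier of 13.7 kcal/mol and a reaction energy of -8.5 kcal/mol. The saddle point has C5-O9 at 2.04 Å (bond order 0.38) and C3-S1 at 2.51 Å (bond order 0.33). On the mean the two forming and breaking bonds have come 49% of their way at the saddle point; the 43 steps of its class computed alike show a median of 45%, eight of ten between 39% and 48%: this step lies at the upper edge of that span, within a point of its end. Of these steps the half with a reaction energy of -10.6 kcal/mol or under has its saddle points at a median of 42%, the other half at 47%: in this class the bonds have come less far at the saddle points of the more downhill steps; this step is of the less downhill half. Three classes computed alike, in the order of their median reaction energies, each with that median and with the median of how far the bonds have come at its saddle points: a Diels-Alder reaction with an alkyne as the dienophile, 78 steps: -54.9 kcal/mol, 29%; this step's class, 43 steps: -10.6 kcal/mol, 45%; a loss of carbon dioxide from a 1,3,4-oxadiazol-2(3H)-one to a nitrile imine, 44 steps: +37.1 kcal/mol, 70%. In this step's class the bonds have come within 6 points of the class's median in eight of ten or more of the steps: so much to allow for on a next step of the class; less far the more downhill that next step is. Oxidised sulfur needs a larger basis than def2-SVP. With the geometries unchanged, a better level, ωB97M-V/def2-TZVP, gives this step a barrier of 26.2 kcal/mol and a reaction energy of +1.4 kcal/mol. At ωB97M-V/def2-TZVP the median reaction energy for this step's class would be about -2 kcal/mol in place of -10.6 kcal/mol. By experiment, the equilibrium between an allylic sulfoxide and its sulfenate usually lies on the side of the sulfoxide.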